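Look at what sits on the reacting atoms, and begin with `C[C:7]#[N+:5][S-:8]`. You have a methyl group on C7, a triple bond from C7 to N5, a formal positive charge on N5, and a formal negative charge on S8 at the end of the chain. Now take `CS(=O)(=O)/[N:1]=[CH:6]/C`. Here N1 carries a methylsulfonyl group, N1 and C6 share a double bond, and C6 carries a methyl group and one hydrogen.

What do these two make? Draw `CS(=O)(=O)[N:1]1[C:7](C)=[N:5][S:8][C@@H:6]1C`. Count around its ring and you reach five atoms. Follow it and you meet N1, C7, N5, S8, C6 and then N1 again. The methyl groups stay on C7 and C6, and the methylsulfonyl group stays on N1. Keep these labels in front of you from here on.

Which bonds must change to get there? C7-N1 forms, and S8-C6 forms. N1-C6 drops to a single bond. C7-N5 stands as a triple bond on the left and as a double bond on the right, and the formal charges on N5 and S8 are gone from the drawing. The step drawn here, read from left to right, is a 1,3-dipolar cycloaddition of a nitrile sulfide to an imine.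

Two conventions before you read any number. The setting, unless another is named: electronic energy, B3LYP-D3(BJ)/def2-SVP, the gas phase, with a barrier measured from the complex of the two partners. By bond order is meant the Wiberg bond order in the IAO basis, by charge the IAO charge.

Along the path the bonds change in one stage. Look at C7-N1 and S8-C6 near the start of the stretch. The point at 1% of the stretch of the path in which the bonds change has an electronic energy at B3LYP-D3(BJ)/def2-SVP in the gas phase of 2.3 kcal/mol above the complex of the two partners, with 2.71 Å for C7-N1 (bond order 0.03), 2.90 Å for S8-C6 (0.11).

Where does the transition state lie? The transition state lies at 46% of the stretch of the path in which the bonds change. How high is it? The calculation gives a barrier that comes to 9.1 kcal/mol above the complex of the two partners, in electronic energy at B3LYP-D3(BJ)/def2-SVP in the gas phase. Beside it stands a barrier that comes to 11.3 kcal/mol above the complex of the two partners, in electronic energy at ωB97M-V/def2-TZVP//B3LYP-D3(BJ)/def2-SVP in the gas phase. And how far have the bond changes come at that saddle point? Judged by how far the bond changes have come at the transition state, 34% on average (under 40% early, over 60% late), the transition state is early; the per cent of the stretch says where it lies on the way, which is another measure.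

Keep your eyes on C7-N1 and S8-C6 for the closing point of the stretch. The point at 100% of the stretch of the path in which the bonds change has an electronic energy at B3LYP-D3(BJ)/def2-SVP in the gas phase of 21.5 kcal/mol below the complex of the two partners, with 1.47 Å for C7-N1 (bond order 0.98), 1.91 Å for S8-C6 (0.91). From the point at 100% of that stretch the energy has 4.0 kcal/mol yet to fall to the minimum at the product end of the path. The step carries a -25.5 kcal/mol reaction energy between the minima at the two ends of the path, in electronic energy at B3LYP-D3(BJ)/def2-SVP in the gas phase.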